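The forecaster had the drawn structures, the list of changing bonds, the level and the medium before it, and it had no number of the calculation. The step it saw is `[C@H](C)([CH:10]=[O:9])C(=O)CCCCCCC.[OH:7]C(=O)[C@@H]1CCC[N:5]1[C:8]1=[CH:4]COCC1>>C(CCC(=O)[C@H]([C@@H:10]([C@H:4]1/[C:8](=[N+:5]2\CCC[C@H]2C(=O)[O-:7])CCOC1)[OH:9])C)CCCC`. The drawing shows an addition of a proline enamine to an aldehyde.

In the substrate, C10 and O9 are the carbon and oxygen of the aldehyde group. In the pyranone proline enamine, C4 and C8 share the double bond, N5 is bonded to C8, and H7 is bonded to O7 of the acid group. Two bonds form, C10-C4 and O9-H7, and H7-O7 breaks. C8-C4 becomes single, N5-C8 rises to a double bond, and C10-O9 turns into a single bond. In the product, N5 bears a positive formal charge and O7 a negative one.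

The forecaster reasoned that charge separation would be costly in this medium, and that the new carbon-carbon bond and the proton transfer would have to work together. The forecaster thought the step would be close to thermoneutral or mildly uphill, with a poorly stabilised product. The forecaster inferred a fairly late transition state from this, and it drew its estimate for C10-C4 from that picture. The forecaster argued that O9 would become strongly basic as the carbon-carbon bond developed. H7 should then be shared between O7 and O9, with H7-O7 clearly stretched beyond a normal hydroxyl length. The forecaster concluded that the barrier would reflect the lost enamine conjugation and the charge separation, and that the concerted proton transfer would offset part of that cost.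

The neural network potential OrbMol v2 provided both energies and geometries. Values are gas-phase electronic energy, measured from the partners' complex, save where noted. The height of the barrier is the next question. The calculation arrives at a barrier of 11.6 kcal/mol. The blind forecast of 10.0 kcal/mol for the barrier turned out 1.6 kcal/mol too low. Next comes a 0.5 kcal/mol reaction energy, from one end of the path to the other. The barrier rests on a single initial conformer.

The carbon-carbon bond is the next thing to examine, and the saddle point has C10-C4 at 1.94 Å at the transition state. The forecast of 2.00 Å for C10-C4 came out 0.06 Å too long. Beside it stands a C10-C4 distance of 1.58 Å at the product end of the path.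

Bond orders give a second measure of the saddle point. GFN2-xTB provided the bond orders, of Wiberg's kind. Around the carbon and nitrogen atoms, the optimised structure shows a C10-C4 bond order of 0.48 at the transition state, a C8-C4 bond order of 1.30 and an N5-C8 bond order of 1.41. The aldehyde group shows a C10-O9 bond order of 1.41. On either side of the proton, the same structure has an O9-H7 bond order of 0.18 and an H7-O7 bond order of 0.65.

The proton's distances come next. Toward the aldehyde oxygen, the computed geometry has O9-H7 measuring 1.44 Å at the saddle, and beside it stands an O9-H7 distance of 1.00 Å in the path's last minimum. O9-H7 in the transition state, 1.44 Å, is longer than H7-O7, 1.05 Å. The bond to the acid oxygen spans an H7-O7 distance of 0.98 Å at the path's reactant end and an H7-O7 distance of 1.05 Å in the transition structure. The forecast of 1.20 Å for H7-O7 was 0.15 Å too long. The potential approximates ωB97M-V in def2-TZVPD. The energy of the saddle point was lowered by three tenths of a kcal/mol, to match DFT on similar steps.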